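`[CuH:1]<-1<-2(<-[P](C)(CCC[P]2(C)C)C)<-[CH:4](Cn2ncc3c(nc(C(C)(C)C)n3c2=O)C)=[CH2:3]1`

On Cu1 sit a hydride, H1, an alkene held side-on through C3 and C4, and two phosphorus atoms that share one ring with the metal. Here is the step, start and finish together: `[CuH:1]<-1<-2(<-[P](C)(CCC[P]2(C)C)C)<-[CH:4](Cn2ncc3c(nc(C(C)(C)C)n3c2=O)C)=[CH2:3]1>>[Cu:1]<-1(<-[P](C)(CCC[P]1(C)C)C)[CH2:3][CH2:4]Cn1c(n2c(C(C)(C)C)nc(c2cn1)C)=O`. The ligands of Cu1 at the start include bis(dimethylphosphino)propane. Now the alkene: C3 is a bare terminal methylene, while C4 carries one hydrogen and a methylene group that ends in a fused nitrogen ring system. That ring system has a tert-butyl group, a methyl group and a ring carbonyl on it. In kind, the step is an insertion of an alkene into a copper-hydrogen bond that leaves copper on the end carbon. Which atoms actually move? As the drawing has it, C4-H1 forms while Cu1-H1 and Cu1-C4 break. Checking the finish in the drawing, Cu1 keeps both phosphorus atoms and now holds C3 through a sigma bond, C3-C4 is a single bond, and the ring system at the end of the side chain comes through untouched. The source of structures and energies is the neural network potential OrbMol v2; the potential was trained to reproduce ωB97M-V/def2-TZVPD, and geometries and energies carry a correction from a small network, which learned at that level from related steps but from none that leave copper on the end carbon. A few things stay open when I only stare at the drawing. Which way round does the alkene add to the copper hydride? The direction of addition was fixed by the drawing and not found by the calculation, and the direction that puts Cu1 on C4 is not part of this account. Does any other site on this molecule get a turn? No other reactive group of the molecule was examined. What spin state are we on? The complex was computed as a singlet at all three points. Next, the shape. How far has the hydrogen transfer gone at the top? C4-H1 is 1.66 Å at the top. Over on the metal, Cu1-H1 goes from 1.59 Å at the outset to 1.62 Å at the top, and Cu1-C4 passes from 2.17 Å at the outset to 2.11 Å at the top. Then the alkene carbons: at the outset C4-C3 is 1.36 Å, at the top 1.42 Å. No bond lengths are given for the end, as too few were checked. Last come the energies. Numbers mean gas-phase electronic energy, counted from the starting form. The path from start to finish passes through a saddle point 9.5 kcal/mol above the start. The barrier rests on one starting conformer. One caveat for my notes: electronic energies include no zero-point energy, and a hydrogen moves in this step. The step ends 15.0 kcal/mol below its start, and that leaves a barrier that comes to 24.5 kcal/mol for the way back. The earlier and later steps of the cycle were not computed.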